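Start at the reactant end of the path, where a borane is bound through boron to the oxygen of a carbonyl compound, and the step is drawn as `CC(C)(C1CCC1)[CH:3]=[O+:1][BH3-:7]>>CC(C)(C1CCC1)[CH2:3][O:1][BH2:7]`. Read it as you would read any scheme, atom by atom. On the left, C3 has three neighbours: O1, its own hydrogen, and a carbon that bears two methyl groups and a ring of four carbons. C3 is doubly bonded to O1, which is also bonded to B7. O1 carries a formal plus charge and B7 a formal minus charge, and B7 has three hydrogens, one of them H7. On the right, C3 has four neighbours, the former H7 being the new one, B7 has two hydrogens left, and both formal charges are gone.

The step drawn here, read from left to right, is a hydride shift from boron to carbon in the Lewis adduct of a borane and a carbonyl compound.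

The drawing asks for this: the H7-C3 bond forms and the B7-H7 bond breaks. C3-O1 drops to a single bond. O1 stays joined to both C3 and B7 on each side of the arrow. The methyl groups and the ring are bystanders in the drawing, with none of their bonds touched.

What I want from the calculation is the height of the climb and its place along the path, then the state of H7 on the other side of it. For those numbers, energies are given in electronic energy at B3LYP-D3(BJ)/def2-SVP in the gas phase, unless something else is named, and a barrier is counted from the minimum at the reactant end of the path. For the bonds, by bond order is meant the Wiberg bond order in the IAO basis, by charge the IAO charge.

How high is the climb for H7 on its way from B7 to C3? The calculation finds a barrier of 15.6 kcal/mol in electronic energy above the minimum at the reactant end of the path at B3LYP-D3(BJ)/def2-SVP in the gas phase. Right beside it stands a barrier of 14.2 kcal/mol in electronic energy above the minimum at the reactant end of the path at ωB97M-V/def2-TZVP//B3LYP-D3(BJ)/def2-SVP in the gas phase.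

Where does the transition state lie? The transition state lies at 4% of the stretch of the path in which the bonds change. Judged by how far the bond changes have come at the transition state, 7% on average (under 40% early, over 60% late), the transition state is early; the per cent of the stretch says where it lies on the way, which is another measure. The path has a single stage.

Beyond the transition state the atoms to watch are H7, C3 and B7. How do H7-C3 and B7-H7 stand at the middle of the stretch? At 51% of the stretch of the path in which the bonds change the electronic energy at B3LYP-D3(BJ)/def2-SVP in the gas phase is 2.9 kcal/mol below the minimum at the reactant end of the path, with H7-C3 at 1.21 Å (bond order 0.63), B7-H7 at 1.49 Å (0.26).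

And at the last point to look at, where do H7-C3 and B7-H7 stand? At 97% of that stretch the energy is -12.6 kcal/mol, with H7-C3 at 1.12 Å (bond order 0.88), B7-H7 at 1.99 Å (0.05). At 97% of that stretch the path is not yet at its end: the energy there lies 23.2 kcal/mol above the minimum at the product end of the path. For the step, the calculation gives a -35.8 kcal/mol reaction energy in electronic energy between the minima at the two ends of the path at B3LYP-D3(BJ)/def2-SVP in the gas phase.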